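What does this step do to its atoms, and what margin belongs on its barrier?

The ring in which the bonds change is the one to look for in `NC(=O)[C:9](=[CH2:8])[CH:6](N)[CH3:3]>>NC(=O)[C:9]1([CH3:3])[CH2:8][CH:6]1N`: at the saddle point the reacting atoms C3, C6, C8 and C9 form a ring of four. Two carbon-carbon bonds form, a carbon-carbon bond breaks and a carbon-carbon double bond becomes a single bond: this pattern the step shares with the other members of its class, steps that start from one molecule, all from a public data set, all recomputed at one level. In the steps of one class the same bonds change and the same ones share an atom; the members have at most 10 non-hydrogen atoms.

Start with the reactant, an open-chain amide. Its C9 carries the primary amide group and stands at one end of a carbon-carbon double bond, with the methylene end C8 at the other. C9 also carries C6, a carbon that bears an amino group, one hydrogen and the methyl carbon C3. The labelled carbons therefore run in a chain from C8 through C9 and C6 to C3.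

Now take the bonds by their labels. C6-C3 breaks, which parts the methyl carbon from C6. C3-C9 forms, and that methyl group now stands on C9. C6-C8 forms, joining the amine-bearing carbon to the methylene end. C9-C8 drops to a single bond.

The product carries a new three-membered ring of C6, C8 and C9. C9 now bears the methyl group and the primary amide group, C6 bears the amino group and one hydrogen, and C8 is a ring methylene.

In this class one molecule passes through the saddle point; its barriers here are measured from the minimum at the reactant end of the path, at B3LYP-D3(BJ)/def2-SVP, gas phase, on that level's own geometries and harmonic frequencies. At absolute zero the vibrations still hold energy, the zero-point energy; its change up to the saddle point corrects the electronic barrier. This step has an electronic barrier of 70.1 kcal/mol; with zero-point energy it stands at 67.1 kcal/mol: a correction of -3.0 kcal/mol. In the 257 steps counted for this class the median correction is -2.0 kcal/mol, four in five from -3.1 kcal/mol to -1.3 kcal/mol; this step's correction lies inside that range. With only the electronic barrier of a further step in hand: take off 2.0 kcal/mol, keep 1.1 kcal/mol as margin; at least four of five counted steps lay inside. Here: 68.1 kcal/mol with the median correction, 67.1 kcal/mol by the calculation: 1.0 kcal/mol apart, inside the margin.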